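In the diazo ketone `CC(=O)[CH:5]=[N+:4]=[N-:2]` the carbon C5 bears one hydrogen and an acetyl group and is bonded to N4, which in turn carries the terminal nitrogen N2. The alkyne `[CH:6]#[C:3]Cc1ncco1` has a hydrogen on its terminal carbon C6, and its inner carbon C3 carries a methylene group attached to an oxazole ring. The diazo unit offers C5 and N2 as its two ends, the triple bond offers C3 and C6, and two pairings are possible. On the substituted carbon at carbon path, drawn as `CC(=O)[CH:5]=[N+:4]=[N-:2].c1coc(C[C:3]#[CH:6])n1>>CC(=O)[C@H:5]1[N:4]=[N:2][CH:6]=[C:3]1Cc1ncco1`, C5-C3 and N2-C6 form. On the substituted carbon at nitrogen path, drawn as `CC(=O)[CH:5]=[N+:4]=[N-:2].c1coc(C[C:3]#[CH:6])n1>>CC(=O)[C@@H:5]1[N:4]=[N:2][C:3](Cc2ncco2)=[CH:6]1`, C5-C6 and N2-C3 form. Each product has a ring of five atoms, and in each C5-N4 drops to a single bond and C3-C6 drops from a triple to a double bond. C5 keeps its hydrogen and its acetyl group in both rings. The side chain ends up on a ring carbon bonded to C5 in one product and on a ring carbon bonded to N2 in the other.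

The forecaster reasoned that C5 would carry the larger share of the frontier density and that the alkyne would have its larger coefficient on C6. It reasoned that matching large with large would join C5 to C6 and N2 to C3. The forecaster argued that a side chain on C3 beside the acetyl group on C5 would cost repulsion and that the slender N2 would tolerate the substituted carbon. It thought that the alkyl group on C3 should stabilise what little positive character might develop there. The forecaster expected that the substituted carbon at nitrogen path would have the lower barrier. The level is ωB97M-V/def2-TZVP//B3LYP-D3(BJ)/def2-SVP in the gas phase, the energies are given in electronic energy and a barrier is counted from the separated molecules, unless something else is named. The blind forecast that the substituted carbon at nitrogen path would have the lower barrier does not hold: the barrier in electronic energy above the separated molecules at ωB97M-V/def2-TZVP//B3LYP-D3(BJ)/def2-SVP in the gas phase on the substituted carbon at carbon path, 16.9 kcal/mol, and that on the substituted carbon at nitrogen path, 15.9 kcal/mol, are about the same.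

The saddle points themselves come next. At each one the reacting atoms form a ring of five atoms, and the acetyl group on C5 is s-trans, with its oxygen on the side of its bond to C5 away from the double bond C5-N4. How long are the forming bonds, and how far have they come? By bond order is meant the Wiberg bond order in the IAO basis, at B3LYP-D3(BJ)/def2-SVP. For the pairing of C5 with C3, the optimised structure has 2.24 Å for C5-C3 and 2.21 Å for N2-C6 at the transition state of the substituted carbon at carbon path. C5-C3 and N2-C6 are about equally far along at the transition state of the substituted carbon at carbon path, and the two forming bonds have made 29% of their change in bond order on average at the transition state of the substituted carbon at carbon path. The other pairing joins C5 to C6 and N2 to C3, and its optimised structure has 2.19 Å for C5-C6 and 2.26 Å for N2-C3 at the transition state of the substituted carbon at nitrogen path. At this saddle point, the two forming bonds have made 28% of their change in bond order on average.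

With both structures in view, the two barriers can be set side by side. In the calculation, the barrier in electronic energy above the separated molecules at ωB97M-V/def2-TZVP//B3LYP-D3(BJ)/def2-SVP in the gas phase of the substituted carbon at nitrogen path and that of the substituted carbon at carbon path lie 1.0 kcal/mol apart, which counts as about the same. The substituted carbon at nitrogen path and the substituted carbon at carbon path lie too close to name a winner.

What sets the two saddle points apart? On their place along the path, the transition state is early in both paths. On the balance between the two forming bonds, the synchronicity at the transition state of the substituted carbon at nitrogen path, 0.88, is smaller than that at the transition state of the substituted carbon at carbon path, 0.97.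

The two rings at the far end of each path are the next thing to compare. For these products, the reaction energy in electronic energy between the separate, relaxed molecules of the two sides at ωB97M-V/def2-TZVP//B3LYP-D3(BJ)/def2-SVP in the gas phase on the substituted carbon at carbon path, -52.6 kcal/mol, and that on the substituted carbon at nitrogen path, -51.9 kcal/mol, are about the same. Last comes the comparison at the level used for the geometries, where the barrier in electronic energy above the separated molecules at B3LYP-D3(BJ)/def2-SVP in the gas phase on the substituted carbon at carbon path, 11.3 kcal/mol, and that on the substituted carbon at nitrogen path, 11.4 kcal/mol, are about the same.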